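Start with what you can read off the drawing, before any energy comes in: `C[C@@H:5](c1ccoc1)[OH:6].C1CC[C:3](=[O:8])C1>>C[C:5](c1ccoc1)=[O:6].C1CC[CH:3]([OH:8])C1`. On the left, C5 carries a methyl group, a furan ring, the hydroxyl oxygen O6 and the hydrogen H5, and H6 sits on O6. Its partner is a five-membered ring in which C3 carries the carbonyl oxygen O8. On the right, C5 bears O6 as a carbonyl oxygen, and C3 bears the former H5 and the hydroxyl oxygen O8.

As drawn, from left to right, this step is an uncatalysed transfer of two hydrogens from an alcohol to a carbonyl group.

You can count the drawn changes yourself. Two bonds form, H5-C3 and H6-O8, and two break, H5-C5 and O6-H6. C5-O6 rises to a double bond, and C3-O8 drops to a single bond.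

What would you expect from these structures alone? The forecaster reasoned that both hydrogens would move in the same transition state, within one cyclic arrangement. It reasoned that nothing here would polarise the system enough for the proton to run ahead of the hydride, so the two bond changes should be coupled and simultaneous. The path should then pass through a single stage. The forecaster judged the exchange thermoneutral, so the transition state should lie near the middle of the path. The forecaster argued that the hydride shift from carbon to carbon would be costly, and it guessed a value for the barrier.

Now you can walk along the path. For the calculation, what follows is electronic energy at B3LYP-D3(BJ)/def2-SVP in the gas phase wherever nothing else is named, with each barrier counted from the complex of the two partners. Also, by bond order is meant the Wiberg bond order in the IAO basis.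

Watch H5 between C5 and C3, and H6 between O6 and O8. 28% into the stretch of the path in which the bonds change, the electronic energy at B3LYP-D3(BJ)/def2-SVP in the gas phase stands at 20.4 kcal/mol above the complex of the two partners; H5-C3 is 1.67 Å long (bond order 0.12), H6-O8 is 1.51 Å long (0.16), H5-C5 is 1.12 Å long (0.80), O6-H6 is 0.99 Å long (0.71).

Where does the transition state lie? The transition state lies at 53% of the stretch of the path in which the bonds change. The blind forecast that the transition state would be central holds: judged by how far the bond changes have come, the transition state is central. H5-C3, H6-O8, H5-C5 and O6-H6 are about equally far along at the transition state.

Look at H5 and H6 once more. 53% into the stretch of the path in which the bonds change, the electronic energy at B3LYP-D3(BJ)/def2-SVP in the gas phase stands at 32.2 kcal/mol above the complex of the two partners; H5-C3 is 1.33 Å long (bond order 0.46), H6-O8 is 1.21 Å long (0.42), H5-C5 is 1.35 Å long (0.44), O6-H6 is 1.18 Å long (0.45).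

The point at 53% of that stretch is not the path's end: its energy stands 30.7 kcal/mol above the minimum at the product end of the path. The whole step comes with a 1.5 kcal/mol reaction energy in electronic energy between the minima at the two ends of the path at B3LYP-D3(BJ)/def2-SVP in the gas phase.

How high does the path go? The calculation gives this saddle point a 32.2 kcal/mol barrier in electronic energy above the complex of the two partners at B3LYP-D3(BJ)/def2-SVP in the gas phase. Beside it stands a 37.8 kcal/mol barrier in electronic energy above the complex of the two partners at ωB97M-V/def2-TZVP//B3LYP-D3(BJ)/def2-SVP in the gas phase. The blind forecast of 33.0 kcal/mol for the barrier in electronic energy above the complex of the two partners at B3LYP-D3(BJ)/def2-SVP in the gas phase was 0.8 kcal/mol too high, which counts as a hit.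

Next, take the shape of the path. The blind forecast that the path would run in one stage holds: along the path the bonds change in one stage. Turning to the sequence, the forecast that the two bonds would change together along the path is left without a verdict here.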